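Both reactions start from the same molecule, `[CH2:6]=[N+:5](C)[N-:8]C(C)=O`, whose methylene end C6 and acetyl-bearing nitrogen N8 are the atoms that meet the alkyne. N5 stands between them and carries a methyl group. The one change sits on the alkyne. In `CC(=O)[N-:8][N+:5](C)=[CH2:6].COC(OC)[C:2]#[CH:1]>>COC(OC)[C:2]1=[CH:1][N:8](C(C)=O)[N:5](C)[CH2:6]1` a dimethoxymethyl group hangs on C2, and in `CC(=O)[N-:8][N+:5](C)=[CH2:6].N#CC[C:2]#[CH:1]>>CC(=O)[N:8]1[N:5](C)[CH2:6][C:2](CC#N)=[CH:1]1` a cyanomethyl group hangs on C2. The varied group therefore sits directly on an atom that gains a bond, and C1 bears a hydrogen in both. The bonds that form are C6-C2 and N8-C1. C6-N5 drops to a single bond, and C2-C1 drops to a double bond. Each product holds a ring of five atoms.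

Which alkyne should come to the lower barrier? From the structures the forecaster expected the cyanomethyl member to have it. It reasoned that each group would act through a saturated carbon by induction and by size. The forecaster argued that the cyano group would pull on the alkyne through its methylene. It thought that the oxygens of the dimethoxymethyl group would activate the alkyne more weakly. The forecaster reasoned that the branched carbon on C2 would force the forming C6-C2 bond to twist or lengthen. The forecaster guessed a definite gap in favour of the cyanomethyl member.

Energies are given in electronic energy at ωB97M-V/def2-TZVP//B3LYP-D3(BJ)/def2-SVP in the gas phase and a barrier is counted from the separated molecules, unless something else is named. The blind forecast that the cyanomethyl member would have the lower barrier does not hold: the barrier in electronic energy above the separated molecules at ωB97M-V/def2-TZVP//B3LYP-D3(BJ)/def2-SVP in the gas phase for the dimethoxymethyl member, 9.8 kcal/mol, is lower than that for the cyanomethyl member, 11.3 kcal/mol. As to the size of the gap, the blind forecast of 1.5 kcal/mol for the gap by which the cyanomethyl member would lie below the other, both barriers taken in electronic energy above the separated molecules at ωB97M-V/def2-TZVP//B3LYP-D3(BJ)/def2-SVP in the gas phase, came out 3.0 kcal/mol too large.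

As a plain difference between the members, the barrier in electronic energy above the separated molecules at ωB97M-V/def2-TZVP//B3LYP-D3(BJ)/def2-SVP in the gas phase of the dimethoxymethyl member lies 1.5 kcal/mol below that of the cyanomethyl member.

What do the two transition states look like? Bond orders are Wiberg bond orders in the IAO basis, at B3LYP-D3(BJ)/def2-SVP. The group stands on C2. The next bond to ask about is C6-C2, seen here with its partner N8-C1. The calculation has C6-C2 at 2.30 Å and N8-C1 at 2.27 Å at the transition state of the dimethoxymethyl member, against C6-C2 at 2.32 Å and N8-C1 at 2.23 Å at the transition state of the cyanomethyl member. The two members are about the same in the C6-C2 distance, the mean share of their change in bond order that the two forming bonds have made and the synchronicity, all at the transition state.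

Now the bond at C1, the atom that bears a hydrogen in both members. There, N8-C1 at the transition state of the dimethoxymethyl member, 2.27 Å, is longer than that bond at the transition state of the cyanomethyl member, 2.23 Å.

How evenly do the two bonds change within each member? C6-C2 and N8-C1 are about equally far along at the transition state of the dimethoxymethyl member, and C6-C2 and N8-C1 are about equally far along at the transition state of the cyanomethyl member. On the path as a whole, the transition state is early in both members.

Where does the step end? In the computed products, the reaction energy in electronic energy between the separate, relaxed molecules of the two sides at ωB97M-V/def2-TZVP//B3LYP-D3(BJ)/def2-SVP in the gas phase for the cyanomethyl member, -66.3 kcal/mol, and that for the dimethoxymethyl member, -66.8 kcal/mol, are about the same.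

Finally, the barrier returns with the method of the geometries: the barrier in electronic energy above the separated molecules at B3LYP-D3(BJ)/def2-SVP in the gas phase for the dimethoxymethyl member, 4.5 kcal/mol, is lower than that for the cyanomethyl member, 6.1 kcal/mol.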